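`CS[C:1](=[S:9])[O:5][c:3]1ccccc1-c1cc(F)cc(F)c1>>CS[C:1]([S:9][c:3]1ccccc1-c1cc(F)cc(F)c1)=[O:5]`

`COc1cccc[c:3]1[O:5][C:1](SC)=[S:9]>>COc1cccc[c:3]1[S:9][C:1](SC)=[O:5]`

The two reactions shown share their class: either one, taken from left to right as drawn, is a 1,3 shift of an aryl group from oxygen to sulfur in O-aryl thiono compounds.

Both members share one core on the left-hand side: a benzene ring whose carbon C3 carries O5, with O5 bonded to C1, and C1 bonded to S9 by a double bond and to a second sulfur that bears a methyl group. On the right-hand side of each reaction stands an isomer of that compound, in which C3 carries S9, S9 is bonded to C1, and C1 holds O5 by a double bond. Reading the two sides against each other, the right-hand side has a new bond, C3-S9, and C3-O5 is gone. O5-C1 rises to a double bond, and C1-S9 drops to a single bond.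

The one changed group stands on the ring carbon next to C3. In the 3,5-difluorophenyl member, that carbon bears a second benzene ring, joined by a carbon-carbon bond, and this second ring carries two fluorines, each meta to the link. In the methoxy member, the same carbon bears an oxygen with a methyl group on it. On the left-hand side, the group is therefore next to the carbon that holds O5; on the right-hand side, it is next to the carbon that holds S9. The group itself contains none of the labelled atoms.

The structures of reactants and products were optimised once, at B3LYP-D3(BJ)/def2-SVP, and their harmonic frequencies come from that level too; either member's reaction energy is a difference between the reactant and the product, each at its lowest located minimum: right-hand side less left-hand side; which member has the lower, that is the more negative, reaction energy is said only for differences above 1.0 kcal/mol; the reaction energies compared come from the single level B3LYP-D3(BJ)/def2-SVP, for the gas phase; a molecule's zero-point-corrected energy takes in, beside the electronic energy, the energy that its harmonic vibrations keep at absolute zero.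

The 3,5-difluorophenyl member has a reaction energy of -11.9 kcal/mol in electronic energy, the methoxy member one of -14.3 kcal/mol; the methoxy member's reaction energy is the lower of the two, by 2.4 kcal/mol.

In the zero-point-corrected energy the 3,5-difluorophenyl member shows a reaction energy of -12.6 kcal/mol, the methoxy member one of -14.8 kcal/mol, so that the methoxy member lies 2.2 kcal/mol lower.

Run the methoxy member's reaction forwards and the 3,5-difluorophenyl member's backwards, on paper: the energy of that exchange is the methoxy member's reaction energy less the 3,5-difluorophenyl member's.

The step from electronic energy to the zero-point-corrected energy changes the reaction energy of the 3,5-difluorophenyl member by -0.7 kcal/mol and that of the methoxy member by -0.5 kcal/mol; the difference was -2.4 kcal/mol and becomes -2.2 kcal/mol: a change of 0.2 kcal/mol.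

For 160 counted pairs from 145 reactions of the class, a reaction energy shifts by 0.6 kcal/mol in the median, a difference by 0.1 kcal/mol (sizes only); eight in ten differences change by 0.1 kcal/mol at most; 60 pairs can be ranked in electronic energy, and in the zero-point-corrected energy the ranking is unchanged in 57, reversed in none and lost, as too close, in 3; this pair was itself counted for the class.

For one more pair from the class, carry the difference in electronic energy over unchanged; eight times out of ten the difference in the zero-point-corrected energy lies within 0.1 kcal/mol of that; the lower member stays the lower in 57 of 60 pairs that can be ranked; one reaction energy alone shifts by 0.6 kcal/mol in the median, at least double the 0.1 kcal/mol of a difference; the accuracy of the harmonic treatment is not what these counts test.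

For this pair the rule is off by 0.2 kcal/mol, a miss outside the 0.1 kcal/mol that covers eight pairs in ten; the ranking is the same both times: the methoxy member lies lower in electronic energy and in the zero-point-corrected energy.

How often such an estimate holds was counted on some computed cases of the class; for further cases it may hold less often.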